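The question is what barrier and what reaction energy each of three levels gives for the step `COC(=O)[N:5]=[N+:6]=[N-:3].CCC(=O)[C:8](C)=[CH2:9]>>CCC(=O)[C@@:8]1(C)[N:3]=[N:6][N:5](C(=O)OC)[CH2:9]1`, with all three resting on the same set of optimised geometries.

Two bonds have to be made, N5-C9 and N3-C8, and no bond has to break outright. C9-C8 drops to a single bond, and N5-N6 drops to a single bond. In the azide, N5 carries the ester group, N6 is the central nitrogen and N3 is the free terminal one. In the alkene, C9 is the methylene end, while C8 carries a methyl group and the carbonyl group with its ethyl chain. N5 ends up joined to C9 and N3 to C8, so a five-membered ring closes from C8, N3, N6, N5 and C9, with a double bond between N3 and N6. As drawn, from left to right, this step is a 1,3-dipolar cycloaddition of an azide to an alkene.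

The saddle point and the minima on both sides were optimised at B3LYP-D3(BJ)/def2-SVP. At the saddle point the reacting atoms form a ring of five atoms, in an s-cis shape: the oxygen of the non-reacting carbonyl group on C8 stands on the same side of its bond to C8 as the double bond C9-C8. Every other level in this answer is a single point on those geometries.

How high is the barrier at the level of the optimisation, and what reaction energy goes with it? What do the two further levels give for the same saddle point and the same minima, and by how much does each differ from the geometry's own level?

Here the level is B3LYP-D3(BJ)/def2-SVP in the gas phase, energies are told in electronic energy and a barrier is measured from the separated molecules, save where something else is named. Starting from the geometry's own level, the calculation gives an 11.8 kcal/mol barrier above the separated molecules, in electronic energy at B3LYP-D3(BJ)/def2-SVP in the gas phase. The step as a whole comes with a reaction energy of -28.1 kcal/mol between the separate, relaxed molecules of the two sides, in electronic energy at B3LYP-D3(BJ)/def2-SVP in the gas phase.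

The next single point delivers an 18.4 kcal/mol barrier above the separated molecules, in electronic energy at M06-2X/6-311+G(d,p)//B3LYP-D3(BJ)/def2-SVP in the gas phase. From one side of the step to the other, it yields a reaction energy of -30.9 kcal/mol between the separate, relaxed molecules of the two sides, in electronic energy at M06-2X/6-311+G(d,p)//B3LYP-D3(BJ)/def2-SVP in the gas phase. In electronic energy in the gas phase, the change from B3LYP-D3(BJ)/def2-SVP to M06-2X/6-311+G(d,p)//B3LYP-D3(BJ)/def2-SVP raises the barrier, counted from the separated molecules, by 6.6 kcal/mol.

The remaining single point returns a 16.1 kcal/mol barrier above the separated molecules, in electronic energy at ωB97X-D/def2-SVP//B3LYP-D3(BJ)/def2-SVP in the gas phase. Across the whole step it yields a reaction energy of -34.8 kcal/mol between the separate, relaxed molecules of the two sides, in electronic energy at ωB97X-D/def2-SVP//B3LYP-D3(BJ)/def2-SVP in the gas phase. In electronic energy in the gas phase, the change from B3LYP-D3(BJ)/def2-SVP to ωB97X-D/def2-SVP//B3LYP-D3(BJ)/def2-SVP raises the barrier, counted from the separated molecules, by 4.3 kcal/mol.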